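What is the barrier of the step `O=S(C)(=O)Nc1ccc([C@H](NC(/C(C)=C/c2ccc(C(C)(C)C)cc2)=O)C)c[c:9]1[CH:2]=[CH2:4].C[CH:7]C>>[CH:7](C)([CH2:4][CH:2][c:9]1cc(ccc1NS(=O)(=O)C)[C@H](NC(/C(=C/c1ccc(cc1)C(C)(C)C)C)=O)C)C`, and how long is C4-C7 at its transition state?

The forecaster reasoned that the isopropyl radical should attack the unsubstituted end C4 and leave a benzylic radical at C2 delocalised into the ring through C9. The step is an addition of a carbon radical to the methylene carbon of a vinyl arene. In the drawing, the radical centre of the isopropyl partner is C7, and the vinyl group made up of C2 and C4 hangs on ring carbon C9. The neighbouring ring carbon carries the sulfonamide nitrogen. C4-C7 forms, and C4-C2 drops to a single bond.

With that delocalised radical in the product, the forecaster expected a strongly exothermic step. The forecaster judged that such a step should have an early transition state with a forming bond that is long. The forecaster thought that the two methyl groups of the radical should make its centre slightly less reactive than that of a methyl radical. It reasoned that the higher-lying singly occupied orbital of this nucleophilic radical should help through polar donation into the pi system of the substrate. The forecaster judged the sulfonamide nitrogen too remote from C4 to have more than a small effect on the barrier. The forecaster reasoned that contact between the radical and the large substrate should add somewhat to the barrier, since some of it would be lost or reorganised at the saddle point. The forecaster concluded with one estimate for the electronic barrier and one for the C4-C7 length, which it expected to be typical of early carbon radical additions to conjugated alkenes.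

Turning to the energies, the measure is gas-phase electronic energy, from the two partners' complex. A neural network potential named OrbMol v2 provided both geometries and energies.

The computation returns a barrier of 5.7 kcal/mol. The blind guess of 6.5 kcal/mol for the barrier lay 0.8 kcal/mol too high. For the step as a whole, next comes a -29.9 kcal/mol reaction energy, between the two end minima. Only one starting conformer and arrangement of the partners was followed.

The geometry comes next, with the pictures set side by side. The vinyl part of the substrate shows a C4-C2 distance of 1.33 Å at the start of the path and a C2-C9 distance of 1.48 Å in the path's first minimum. On the other side stand a C4-C2 distance of 1.49 Å at the path's end, a C2-C9 distance of 1.41 Å at the end of the path and a C4-C7 distance of 1.54 Å at the product end. Between these two pictures stand a C4-C2 distance of 1.36 Å at the saddle and a C2-C9 distance of 1.46 Å at the transition state. The bond that the question asks about comes out with a C4-C7 length of 2.35 Å at the saddle. The guess of 2.32 Å for C4-C7 lay 0.03 Å too short. The potential was trained to match ωB97M-V with def2-TZVPD.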